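The forecaster in this case saw the structures, the bonds that change, the level and the medium, and it saw no energy, length or charge from the calculation. The reaction as drawn is `FC(F)(F)/[CH:9]=[CH:8]/[CH:3]=[CH2:1].FC(F)[CH:2]=[O:7]>>FC(F)[C@@H:2]1[C@@H:9](C(F)(F)F)[CH:8]=[CH:3][CH2:1][O:7]1`. As drawn, from left to right, this step is a hetero-Diels-Alder reaction of a diene with a heterodienophile. Partner A is `[CH2:1]=[CH:3]/[CH:8]=[CH:9]/C(F)(F)F`, which bears C1, C3, C8 and C9, and partner B is `[O:7]=[CH:2]C(F)F`, which bears C2 and O7.

The drawing can be read directly. C9-C2 and C1-O7 form as new bonds, and the ring they close has six members, with O7 among them. C9-C8 and C3-C1 drop to single bonds, C8-C3 rises to a double bond, and C2-O7 drops to a single bond. The trifluoromethyl group stands on C9, the carbon that takes up the new bond to C2, and the difluoromethyl group stands on C2.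

From these structures the forecaster expected the bonding to be very uneven. It reasoned that the diene terminus C9 would act as a nucleophile toward the electrophilic carbonyl carbon C2, and it expected the carbon-carbon bond to carry the bonding at the transition state. It thought that the difluoromethyl group would favour that asymmetry further. The carbon-oxygen bond was expected to stay long at that point. The forecaster judged that the trifluoromethyl group on C9 would withdraw electron density from the diene and would give the nucleophilic terminus no help. It assumed that both partners were electron-poor, and it expected a mediocre orbital match with no strong polar acceleration. The forecaster inferred its barrier from those two points. It concluded that one bond well along and the other barely begun would average out to a central transition state.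

The next matter is the structure at the top of the path. The calculation locates a saddle point with a single imaginary frequency of 490i cm-1. Along the path the bonds change in one stage, and along the path C9-C2 and C1-O7 change together. The optimised structure has C9-C2 at 2.16 Å at the transition state. The forecast of 2.05 Å for C9-C2 is 0.11 Å shorter than the calculated value and counts as a hit. The second new bond stands at C1-O7 at 2.00 Å. The forecast of 2.40 Å for C1-O7 is 0.40 Å longer than the calculated value. For comparison, the structure at the far end has C9-C2 at 1.54 Å at the product end of the path and C1-O7 at 1.42 Å. Within the motion across the saddle point, C9-C2 makes up 47% of the stretching of the two forming bonds in the imaginary mode, and C1-O7 makes up 53% of the stretching of the two forming bonds in the imaginary mode.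

Lengths are one measure of the structure, and electron distribution is another. By bond order is meant the Wiberg bond order in the IAO basis, by charge the IAO charge, at B3LYP-D3(BJ)/def2-SVP. For the two new bonds, the bond order of C9-C2 at the transition state, 0.40, and that of C1-O7, 0.36, are about the same. Within partner A the calculation has a bond order of 1.43 for C8-C3 at the transition state, a bond order of 1.41 for C9-C8 and a bond order of 1.45 for C3-C1. The carbonyl of partner B shows a bond order of 1.49 for C2-O7. C9-C2 has covered 42% of the way to its product bond order, and C1-O7 has covered 38% of the way to its product bond order. On average the two forming bonds stand at 40% of their change in bond order, and the structure has a synchronicity of 0.95 at the transition state. The bonding is thus more even than the forecaster expected. On the position of the saddle point along the path, the blind forecast that the transition state would be central does not hold: the saddle point is early.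

The partners' electrons come next. Partner A has given up 0.18 e of charge at the transition state, and partner B has taken up 0.18 e of charge at the transition state. The terminal carbon of partner A carries -0.26 e on C1 at the reactant end of the path, and then -0.11 e on C1 at the transition state. The oxygen of partner B carries -0.33 e on O7 at the reactant end of the path, and then -0.41 e on O7 at the transition state. The orbitals of the separate molecules give a further view. Partner A has the HOMO of partner A at -7.2 eV at B3LYP-D3(BJ)/def2-SVP and the LUMO of partner A at -1.8 eV at B3LYP-D3(BJ)/def2-SVP. Partner B has the HOMO of partner B at -7.8 eV at B3LYP-D3(BJ)/def2-SVP and the LUMO of partner B at -1.9 eV at B3LYP-D3(BJ)/def2-SVP. Between the two molecules, the gap from the HOMO of partner A to the LUMO of partner B at B3LYP-D3(BJ)/def2-SVP, 5.3 eV, is smaller than the gap from the HOMO of partner B to the LUMO of partner A at B3LYP-D3(BJ)/def2-SVP, 6.1 eV.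

Energies enter at this stage of the discussion. For the energetics, unless something else is named, an energy here is an electronic energy at ωB97M-V/def2-TZVP on geometries from B3LYP-D3(BJ)/def2-SVP in the gas phase and a barrier is counted from the separated molecules. The transition state computed for this step is the exo one; the endo one lies lower in energy. The saddle point can be divided into a distortion part and an interaction part: the 25.6 kcal/mol of electronic energy to distort partner A, the 12.6 kcal/mol of electronic energy to distort partner B and the electronic interaction energy of -23.5 kcal/mol between them add up to the barrier of 14.7 kcal/mol in electronic energy above the separated molecules at B3LYP-D3(BJ)/def2-SVP in the gas phase. The barrier, counted from the separated molecules, moves by 0.6 kcal/mol on the way from the gas phase into the SMD (solvation model based on density) continuum model of acetonitrile, at B3LYP-D3(BJ)/def2-SVP, in electronic energy: the two values count as about the same. For the step from end to end, the calculation has a reaction energy of -32.2 kcal/mol at ωB97M-V/def2-TZVP//B3LYP-D3(BJ)/def2-SVP in the gas phase, in electronic energy, between the separate, relaxed molecules of the two sides. There remains the height of the climb, where keeping the structures of the saddle point and of the minima on both sides as B3LYP-D3(BJ)/def2-SVP gave them, the barrier in electronic energy above the separated molecules in the gas phase is 14.7 kcal/mol at B3LYP-D3(BJ)/def2-SVP, 13.8 kcal/mol at B3LYP-D3(BJ)/6-31G(d), 13.2 kcal/mol at PBE0-D3(BJ)/def2-SVP, 19.3 kcal/mol at PBE0-D3(BJ)/def2-TZVP and 23.0 kcal/mol at ωB97M-V/def2-TZVP. The blind forecast of 24.0 kcal/mol for the barrier in electronic energy above the separated molecules at ωB97M-V/def2-TZVP//B3LYP-D3(BJ)/def2-SVP in the gas phase lies 1.0 kcal/mol over the calculated value and counts as a hit.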